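The forecaster had the drawn structures, the list of bonds that change, and the method to be used; it had no energy, no length and no optimised geometry. The starting material is `C[C@@:1]12CC[C@@H:7]([O:6]1)[CH2:2]2`, a bicyclic ether. In it C1, C2, C7 and O6 make up a four-membered ring with one oxygen, and C1 and C7 are also joined through a two-carbon chain. C1 carries a methyl group as well. The product is the open-chain compound `C[C:1](CC[CH:7]=[CH2:2])=[O:6]`, a methyl ketone with a terminal alkene at the other end of the chain. To get from one to the other, C1-C2 breaks and C7-O6 breaks. C2-C7 rises to a double bond and C1-O6 rises to a double bond. All four reacting atoms belong to the small ether ring, and at the saddle point they again form a ring of four atoms.

From that picture the forecaster reasoned that splitting a four-membered ring into two double bonds in a single move should be electronically unfavourable. It expected the two breaking bonds to stretch unevenly. The forecaster thought the carbon-carbon bond to be the weaker and more stretchable of the two, so it expected that bond to be strongly lengthened at the saddle point. The carbon-oxygen bond was expected to be only moderately lengthened there. The forecaster argued that the methyl group and the ring carbon on C1 would steady whatever character develops at that carbon as its bond to C2 gives way, and that the oxygen would push electron density toward C1. On the energy, the forecaster reasoned that opening the bicyclic cage should ease the barrier somewhat, but that the cost of breaking two single bonds ahead of the payback from the new double bonds should keep the barrier high. With one bond expected to be almost gone and the other only starting, the forecaster judged that the saddle point should sit midway between starting material and product.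

Now to the optimised geometries, starting with the carbon-carbon bond. The starting ether has C1-C2 measuring 1.55 Å at the reactant end of the path, and the saddle point has C1-C2 measuring 1.98 Å at the transition state. The forecast of 2.30 Å for C1-C2 is 0.32 Å longer than the calculated value. The carbon-oxygen bond comes next: the calculation finds C7-O6 measuring 1.46 Å at the reactant end of the path and then C7-O6 measuring 2.08 Å at the transition state. For this second distance, the forecast of 1.90 Å for C7-O6 is 0.18 Å shorter than the calculated value.

Lengths alone do not say how much bonding is left, and for that a convention is needed: charges are IAO charges and bond orders are Wiberg bond orders in the IAO basis, at B3LYP-D3(BJ)/def2-SVP. By that count, the bond order of C7-O6 at the transition state, 0.37, is smaller than that of C1-C2, 0.47. The two bonds on their way to double bonds appear as C2-C7 with a bond order of 1.27 at the transition state and C1-O6 with a bond order of 1.31. Put as progress, C1-C2 has covered 51% of the way to its product bond order, and C7-O6 has covered 60% of the way to its product bond order. The guess that C1-C2 would be almost gone while C7-O6 was only starting to break does not hold: C7-O6 is the further along. The computed path also yields a synchronicity of 0.92 at the transition state, and along the path the bonds change in one stage. Over both breaking bonds, on average the two breaking bonds stand at 56% of their change in bond order at the transition state. As to where the saddle point lies, the blind forecast that the transition state would be central holds: the saddle point is central.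

What remains is the height of the climb. A word on bookkeeping: barriers are counted from the minimum at the reactant end of the path; unless something else is named they are given in electronic energy, in the gas phase, at ωB97M-V/def2-TZVP//B3LYP-D3(BJ)/def2-SVP. The overall change from bicyclic ether to open-chain ketone comes with a reaction energy of -9.7 kcal/mol in electronic energy between the minima at the two ends of the path at ωB97M-V/def2-TZVP//B3LYP-D3(BJ)/def2-SVP in the gas phase. Two other functionals were tried on the same geometries. One gives a barrier in electronic energy above the minimum at the reactant end of the path at B3LYP-D3(BJ)/def2-SVP in the gas phase that comes to 52.6 kcal/mol. Another gives a barrier in electronic energy above the minimum at the reactant end of the path at M06-2X/def2-TZVP//B3LYP-D3(BJ)/def2-SVP in the gas phase that comes to 58.1 kcal/mol. The reference method yields a barrier in electronic energy above the minimum at the reactant end of the path at ωB97M-V/def2-TZVP//B3LYP-D3(BJ)/def2-SVP in the gas phase that comes to 56.3 kcal/mol. The blind forecast of 58.0 kcal/mol for the barrier in electronic energy above the minimum at the reactant end of the path at ωB97M-V/def2-TZVP//B3LYP-D3(BJ)/def2-SVP in the gas phase lies 1.7 kcal/mol over the calculated value and counts as a hit.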